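Begin with what sits on the atoms that react. In `C[CH2:1][OH:3]`, C1 carries a methyl group, a further hydrogen, H1 and the oxygen O3, and O3 carries H3. In `COC[C:2](c1ccco1)=[O:9]`, C2 is double-bonded to O9 and carries a furan ring and a methoxymethyl group. That furan ring has five members, one of them oxygen. No metal and no other reagent stands in the drawing, which reads `C[CH2:1][OH:3].COC[C:2](c1ccco1)=[O:9]>>C[CH:1]=[O:3].COC[C@@H:2](c1ccco1)[OH:9]` from left to right.

As drawn, from left to right, this step is an uncatalysed transfer of two hydrogens from an alcohol to a carbonyl group.

Now the bookkeeping that any chemist can do from the drawing. H1 sits on C1 and is bound for C2, and H3 sits on O3 and is bound for O9. Two bonds form, H1-C2 and H3-O9, and two break, H1-C1 and O3-H3. C1-O3 rises to a double bond, which gives `CC=O`. C2-O9 drops to a single bond, which gives `COC[C@H](O)c1ccco1`. The furan ring and the methoxymethyl group come through the drawing unchanged. What I want from a calculation is plain: how the two hydrogens move and what the move costs.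

For the energies, what follows is electronic energy at B3LYP-D3(BJ)/def2-SVP in the gas phase, with each barrier counted from the complex of the two partners, wherever nothing else is named. For the bonds, charges are IAO charges and bond orders are Wiberg bond orders in the IAO basis.

The atoms to watch are H1 and H3. On the computed path, 25% of the way along the stretch of the path in which the bonds change, the electronic energy at B3LYP-D3(BJ)/def2-SVP in the gas phase lies 22.5 kcal/mol above the complex of the two partners; H1-C2 measures 1.63 Å (bond order 0.14), H3-O9 measures 1.44 Å (0.19), H1-C1 measures 1.13 Å (0.78), O3-H3 measures 1.00 Å (0.69).

Where along the path does the transition state lie? As computed, the transition state is reached at 42% of the stretch of the path in which the bonds change.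

How high is that transition state? The calculation gives a 33.3 kcal/mol barrier in electronic energy above the complex of the two partners at B3LYP-D3(BJ)/def2-SVP in the gas phase. Beside it stands a 36.5 kcal/mol barrier in electronic energy above the complex of the two partners at ωB97M-V/def2-TZVP//B3LYP-D3(BJ)/def2-SVP in the gas phase.

How far have the four bonds come at that point? The four forming and breaking bonds have made 51% of their change in bond order at the transition state, on average: by that measure (under 40% early, over 60% late) it is central; where it lies on the way, in per cent of the stretch, is another measure.

Do the bonds change together or one after the other? Along the path H3-O9 and H1-C2 change together, and along the path O3-H3 and H1-C1 change together. Along the path the bonds change in one stage.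

Now H1-C1 and O3-H3, the two bonds that break, are the ones to read. In the calculation, 78% of the way along the stretch of the path in which the bonds change, the electronic energy at B3LYP-D3(BJ)/def2-SVP in the gas phase lies 20.1 kcal/mol above the complex of the two partners; H1-C2 measures 1.11 Å (bond order 0.82), H3-O9 measures 0.98 Å (0.75), H1-C1 measures 1.75 Å (0.09), O3-H3 measures 1.62 Å (0.12).

The point at 78% of that stretch is not the path's end: its energy stands 11.6 kcal/mol above the minimum at the product end of the path. The step comes with a reaction energy of 8.5 kcal/mol in electronic energy between the minima at the two ends of the path at B3LYP-D3(BJ)/def2-SVP in the gas phase.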